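How high is the barrier for this step, and what does its transition state look like: `O(c1c(OC)c(OC)cc([C@@H]2[C@@](C2)(C[OH:2])C(NCc2ccc(C)cc2)=O)c1)C.n1(cc[n+:9]([C:8](=O)C)c1)C.[O-:6]C(C(C)C)=O>>O(C)c1c(c(cc([C@@H]2[C@](C2)(C(NCc2ccc(C)cc2)=O)C[O:2][C:8](C)=O)c1)OC)OC.C(C)(C([OH:6])=O)C.c1[n:9]cn(c1)C`?

The forecaster thought of the acyl carbon C8 as very electrophilic because the ring nitrogen bore positive charge and gave the carbonyl group only weak donation. The forecaster had the structures, the changing bonds, the method and what was asked, but no number.

Read the drawings with me before we go on. The substrate carries its hydroxyl group, O2 with H2, on a methylene attached to a cyclopropane ring carbon, and that ring carbon also bears an amide group. In the acetyl methylimidazolium, the acetyl carbon C8 sits on N9, which bears the formal positive charge. The isobutyrate bears its formal negative charge on O6. Between the two sides, O2-C8 and H2-O6 form, while C8-N9 and O2-H2 break.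

Now the forecaster's reasoning on the energy. The forecaster reasoned that the main cost would lie in reorganising the ion pair, since the carboxylate would have to stay on the hydroxyl proton while O2 approached C8. It thought that charge would be lost only gradually in this motion. The forecaster judged that the alcohol would be a weak nucleophile until substantially deprotonated. The forecaster judged from these costs how high the barrier should be.

The same reasoning reached the geometry. The forecaster reasoned that the isobutyrate would be a strong base in the gas phase, so the proton should be largely transferred at the saddle point. It expected the length of H2-O6 to reflect that transfer. The forecaster argued that so electrophilic a carbon and an exothermic step should make the transition state early with respect to O2-C8. It expected that new bond to remain long and clearly incomplete.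

The drawing shows an acyl transfer from an acyl imidazolium ion to an alcohol, with a carboxylate taking the proton.

Both energies and geometries are those of OrbMol v2, which is a neural network potential. The potential was trained to match ωB97M-V with def2-TZVPD. Each electronic energy carries a correction from a small network trained on similar steps at the potential's target DFT level.

Now for the energies: values are gas-phase electronic energy, measured from the path's first minimum; at the reactant end the molecules form a single complex.

For this step the computation gives an activation barrier of 10.0 kcal/mol, and the blind forecast of 9.0 kcal/mol for the barrier was 1.0 kcal/mol too low. The barrier counts from one conformer and arrangement of the partners, and a lower one is not ruled out.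

Let us turn to the bonds. The bond orders are of Wiberg's kind, taken from GFN2-xTB.

For the bond to the ring nitrogen, the optimised structures have C8-N9 measuring 1.46 Å at the path's start and C8-N9 at 1.51 Å at the saddle. Alongside stands C8-N9 with a bond order of 0.84.

The hydroxyl bond comes next, with O2-H2 of length 0.99 Å at the path's start and O2-H2 at 1.33 Å in the transition structure. Beside these stands O2-H2 with a bond order of 0.27.

For the new carbon-oxygen bond, the comparison value is O2-C8 at 1.35 Å at the product end of the path. The saddle point carries O2-C8 with a bond order of 0.30. Its geometry has O2-C8 at 2.03 Å at the transition state, and the guess of 1.80 Å for O2-C8 lay 0.23 Å too short.

That leaves the bond from the proton to the carboxylate, with an H2-O6 separation of 0.98 Å at the end of the path as its comparison value. The bond order comes to H2-O6 with a bond order of 0.55 at the saddle. The geometry has H2-O6 at 1.12 Å at the saddle point, and the guess of 1.15 Å for H2-O6 came out 0.03 Å too long. Zero-point energy is left out of the electronic energies, and a hydrogen moves in this step. The drawing leaves out a hydrogen bond from a hydrogen on nitrogen of the substrate that stays on its atom to O2, present at the start and at the transition state. At the end of this path the imidazole has left the carbon; a shallow tetrahedral adduct on the way is not ruled out at the reference level.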